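Look at what sits at the reacting atoms in `[CH:2]#[N+:9][S-:7].C[C:3](c1ncco1)=[O:8]>>C[C@:3]1(c2ncco2)[S:7][N:9]=[CH:2][O:8]1`: C2 carries one hydrogen, and C3 carries a methyl group and an oxazole ring, joined through the ring carbon between its nitrogen and oxygen. As drawn, from left to right, this step is a 1,3-dipolar cycloaddition of a nitrile sulfide to a carbonyl group. What is each molecule? The nitrile sulfide is a chain of three atoms, C2, N9 and S7, with C2-N9 drawn as a triple bond, a positive formal charge on N9 and a negative one on S7. Its partner is a ketone, with C3 double-bonded to O8. Which bonds change? The new bond C2-O8 forms at one end of the chain, and the new bond S7-C3 forms at the other. C2-N9 drops to a double bond, and O8-C3 drops to a single bond. The product is a five-membered ring with the atoms in the order C3, S7, N9, C2, O8, and it carries no formal charges. And C3? It bears four different groups in the product: methyl, oxazole, S7 and O8, and it is drawn as one mirror form at that centre. All barriers rest on electronic energies from B3LYP-D3(BJ)/def2-SVP; the geometries are those optimised in the gas phase, and a solvent model enters by single-point energies on them; barriers are heights above the separated molecules. For this step the calculation gives a barrier of 3.0 kcal/mol in the gas phase and of 7.3 kcal/mol in a conductor-like polarizable continuum model of acetonitrile; the shift with the change of medium is +4.3 kcal/mol. With 49 steps of this class counted, a median shift of +3.8 kcal/mol is found, and a span of +2.1 kcal/mol to +5.4 kcal/mol for eight of ten; this step is one of the counted; it lies within that span. With a further step of the class in view, the estimate of the barrier in the conductor-like model of acetonitrile is the value in the gas phase plus 3.8 kcal/mol; that estimate has a margin of 1.7 kcal/mol, the farthest that the span runs from its median; the margin speaks of the shift alone and leaves open whether the continuum model is right. Taking this step as the case, 3.0 kcal/mol plus 3.8 kcal/mol is 6.8 kcal/mol; the calculation in the conductor-like model of acetonitrile gives 7.3 kcal/mol; the gap, 0.5 kcal/mol, lies inside the margin; with nothing added the gap would be 4.3 kcal/mol.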